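In `COC(=O)[CH:9]=[N+:3]=[N-:7]` the ester group sits on C9, the carbon of the diazo unit, which runs on through N3 to the terminal nitrogen N7. In `c1cc([C:8]#[CH:5])co1` the furan ring sits on C8, the inner carbon of the alkyne, and C5 at its end carries hydrogen. The two molecules combine as `COC(=O)[CH:9]=[N+:3]=[N-:7].c1cc([C:8]#[CH:5])co1>>COC(=O)[C@H:9]1[N:3]=[N:7][CH:5]=[C:8]1c1ccoc1`. As drawn, from left to right, this step is a 1,3-dipolar cycloaddition of a diazo compound to an alkyne. Two bonds form, C9-C8 and N7-C5, and a ring of five atoms closes. C9-N3 drops to a single bond. C8-C5, a triple bond on the left, is a double bond on the right. C9 keeps its hydrogen and its ester group, and the furan ring stays on C8.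

How high is the climb to this ring? The forecaster reasoned that the ester group should lower the frontier orbitals of the diazo compound. It argued that the furan ring should push electron density into the alkyne. Such a match of partners should help, yet bending both linear units toward each other should cost energy. As for the overall change, the forecaster thought that trading pi bonding for sigma bonding should make the step strongly exothermic. It thought that the saturated C9 in the ring should keep the product short of full stabilisation.

What follows is electronic energy at ωB97M-V/def2-TZVP on geometries from B3LYP-D3(BJ)/def2-SVP in the gas phase, with each barrier counted from the separated molecules, wherever nothing else is named. The calculation arrives at a barrier that comes to 21.4 kcal/mol in electronic energy above the separated molecules at ωB97M-V/def2-TZVP//B3LYP-D3(BJ)/def2-SVP in the gas phase. The blind forecast of 18.0 kcal/mol for the barrier in electronic energy above the separated molecules at ωB97M-V/def2-TZVP//B3LYP-D3(BJ)/def2-SVP in the gas phase came out 3.4 kcal/mol too low.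

Zero-point energy is the vibrational energy that a molecule keeps even at absolute zero. Including it brings a barrier that comes to 22.2 kcal/mol in electronic energy with zero-point energy above the separated molecules at ωB97M-V/def2-TZVP//B3LYP-D3(BJ)/def2-SVP in the gas phase. Enthalpy comes next, with a barrier that comes to 21.9 kcal/mol in enthalpy above the separated molecules at ωB97M-V/def2-TZVP//B3LYP-D3(BJ)/def2-SVP in the gas phase. Free energy then appears as a barrier that comes to 34.4 kcal/mol in free energy (harmonic, 1 atm) above the separated molecules at ωB97M-V/def2-TZVP//B3LYP-D3(BJ)/def2-SVP in the gas phase. The treatment of low modes yields a barrier that comes to 35.6 kcal/mol in free energy (low modes after Grimme, 1 atm) above the separated molecules at ωB97M-V/def2-TZVP//B3LYP-D3(BJ)/def2-SVP in the gas phase. The other standard state yields a barrier that comes to 32.5 kcal/mol in free energy (harmonic, 1 M) above the separated molecules at ωB97M-V/def2-TZVP//B3LYP-D3(BJ)/def2-SVP in the gas phase. With both choices in place, the result is a barrier that comes to 33.7 kcal/mol in free energy (low modes after Grimme, 1 M) above the separated molecules at ωB97M-V/def2-TZVP//B3LYP-D3(BJ)/def2-SVP in the gas phase.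

The same structures can also be scored with other density functionals and basis sets. One set of structures, the saddle point and the minima on both sides as optimised at B3LYP-D3(BJ)/def2-SVP, gives a barrier in electronic energy above the separated molecules in the gas phase of 16.3 kcal/mol at B3LYP-D3(BJ)/def2-SVP, 22.4 kcal/mol at B3LYP/6-31G(d), 21.0 kcal/mol at M06-2X/6-311+G(d,p), 23.4 kcal/mol at M06-2X/def2-TZVP and 21.4 kcal/mol at ωB97M-V/def2-TZVP.

Now to where the step leads. The path has a -42.8 kcal/mol reaction energy in electronic energy between the minima at the two ends of the path at ωB97M-V/def2-TZVP//B3LYP-D3(BJ)/def2-SVP in the gas phase. The overall change comes to a -49.2 kcal/mol reaction energy in electronic energy between the separate, relaxed molecules of the two sides at ωB97M-V/def2-TZVP//B3LYP-D3(BJ)/def2-SVP in the gas phase. The blind forecast of -36.0 kcal/mol for the reaction energy in electronic energy between the separate, relaxed molecules of the two sides at ωB97M-V/def2-TZVP//B3LYP-D3(BJ)/def2-SVP in the gas phase came out 13.2 kcal/mol too high.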